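`COc1cccc([C:7](=[O:4])[CH2:3][SiH:5](C)C)c1>>COc1cccc([C:7]([O:4][SiH:5](C)C)=[CH2:3])c1`

`C[SiH:5](C)[CH2:3][C:7](c1cccc([N+](=O)[O-])c1)=[O:4]>>C[SiH:5](C)[O:4][C:7](c1cccc([N+](=O)[O-])c1)=[CH2:3]`

Taken from left to right as drawn, the one reaction is a 1,3-shift of a silyl group from carbon to oxygen and so is the other.

The methoxy member and the nitro member share one reacting chain. On the left-hand side of each stands an aryl ketone: the ring holds the carbonyl carbon C7, which is double-bonded to O4 and joined to the methylene carbon C3. C3 in turn carries the silicon atom Si5, and Si5 has two methyl groups and one hydrogen. On the right-hand side of each stands a silyl enol ether with the same atoms: the ring holds C7, C7 carries a terminal methylene at C3 and the oxygen O4, and O4 carries Si5 with its two methyl groups and its hydrogen.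

The right-hand side has the Si5-O4 bond, which the left-hand side lacks. The Si5-C3 bond is gone. C3-C7 rises to a double bond, and C7-O4 drops to a single bond.

The one group that changes from member to member is the ring substituent: a methoxy group in the methoxy member, a nitro group in the nitro member. It stands meta to the ring carbon that holds C7, with one ring carbon between the two. That places it further off, on none of the atoms whose bonds change and next to none of them, and it has this same position on the left-hand and right-hand sides.

Right-hand side less left-hand side, taken between the reactant and the product, each at its lowest located minimum: that is either member's reaction energy; the reaction energies compared are electronic ones, for the gas phase; at neither level is a structure relaxed again: reactants and products stand as optimised at B3LYP-D3(BJ)/def2-SVP; lower means more negative or less positive, and a lower member is named only where the two differ by more than 1.0 kcal/mol.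

The methoxy member has a reaction energy of -6.8 kcal/mol at B3LYP/def2-SVP, the nitro member one of -8.8 kcal/mol: a difference of 2.0 kcal/mol, and the nitro member lies lower.

At B3LYP-D3(BJ)/def2-SVP the methoxy member shows a reaction energy of -5.4 kcal/mol, the nitro member one of -6.4 kcal/mol; neither is named as the lower, since 1.0 kcal/mol is too close to call.

The difference, the nitro member's reaction energy less the methoxy member's, is what a formal exchange would cost or give: the nitro member's reaction forwards together with the methoxy member's backwards.

The shifts from B3LYP/def2-SVP to B3LYP-D3(BJ)/def2-SVP are +1.4 kcal/mol (the methoxy member) and +2.4 kcal/mol (the nitro member); with its sign, the difference is -2.0 kcal/mol before and -1.0 kcal/mol after the change, 1.0 kcal/mol apart.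

For this class the count runs over 196 pairs, which draw on 185 reactions: a reaction energy shifts by 1.4 kcal/mol in the median, a difference by 0.6 kcal/mol (sizes only); eight in ten differences change by 1.4 kcal/mol at most; a lower member is named at B3LYP/def2-SVP in 156 pairs; at B3LYP-D3(BJ)/def2-SVP that member stays lower in 135, gives way in none, and the call is too close in 21; this pair was itself counted.

For one more pair from the class, no correction is applied: the difference at B3LYP/def2-SVP is taken over at B3LYP-D3(BJ)/def2-SVP, and eight times out of ten that misses by 1.4 kcal/mol or less; the ranking is kept in 135 of 156 ranked pairs; the 0.6 kcal/mol of a difference compares with 1.4 kcal/mol for a reaction energy on its own: at least double; what is measured is the change of level, not the error of either level.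

The rule, applied to this pair, misses by 1.0 kcal/mol, within the 1.4 kcal/mol allowed; the nitro member lies lower at B3LYP/def2-SVP, while at B3LYP-D3(BJ)/def2-SVP no lower member can be named.

How often such an estimate holds was counted on some computed cases of the class; for further cases it may hold less often.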